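For the step `CC(C)/[CH:5]=[S+:8]/[O-:6].CC(=O)OCC[C:9]#[CH:1]>>CC(=O)OCC[C:9]1=[CH:1][C@H:5](C(C)C)[S:8][O:6]1`, how far along its path does the saddle point lie, how does that go with the reaction energy, and where does this step stand among its like?

Two bonds have to be made, C5-C1 and O6-C9, and none has to be broken outright. Two others change as drawn: C5-S8 drops to a single bond, and C1-C9 drops from a triple to a double bond. S8 and O6 are joined by a single bond on both sides of the arrow.

As drawn, from left to right, this step is a 1,3-dipolar cycloaddition of a sulfine (a thiocarbonyl oxide) to an alkyne.

The sulfine is a chain of three heavy atoms, C5, S8 and O6, with a double bond between C5 and S8. S8 carries a formal positive charge and O6 a formal negative charge. C5 bears one hydrogen and an isopropyl group, whose branching carbon is bonded directly to C5. S8 and O6 bear no further groups.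

The alkyne is terminal. C1 bears one hydrogen, and C9 bears a chain of two methylene groups that ends at the oxygen of an acetate ester. The ester group is thus separated from C9 by those two methylene groups, and it is drawn unchanged on both sides of the arrow.

As drawn, the new bonds join C5, the carbon with the isopropyl group, to C1, the alkyne carbon with the hydrogen. O6 goes to C9, the alkyne carbon with the chain.

In the product, O6, S8, C5, C1 and C9 make up a ring of five atoms, and the formal charges are gone. C5 now bears four different groups: its hydrogen, the isopropyl group, S8 and C1. It is drawn as a single configuration. C1 keeps its hydrogen, C9 keeps its chain, and the double bond between them lies in the ring.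

At the saddle point the reacting atoms form a ring of five atoms.

How far a bond has come means the share that it has made of its change in Wiberg bond order between the path's two ends; energies are electronic, at B3LYP-D3(BJ)/def2-SVP, in the gas phase, counted from the complex of the two partners. This step's barrier is 19.1 kcal/mol and its reaction energy -57.8 kcal/mol. At the saddle point C5-C1 measures 2.11 Å (bond order 0.39) and O6-C9 measures 2.34 Å (bond order 0.23). There the two forming bonds have come 30% of their way on the mean; in its class, 405 steps computed alike, the median is 30% and eight of ten lie between 28% and 31%: this step lies at that median. Halved at the median of their reaction energies, -57.5 kcal/mol, these steps show a median of 29% at the saddle points of the more downhill half and of 30% in the other half: within a point of each other: in this class the two halves do not part; this step is of the more downhill half. Beside two other classes computed alike, from the most downhill on, each with its median reaction energy and the median of how far the bonds have come at its saddle points: this step's own class, 405 steps: -57.5 kcal/mol, 30%; 90 steps of the kind a [3,3]-sigmatropic rearrangement of an allylic imidate to an amide (the Overman type): -19.1 kcal/mol, 45%; 408 steps of the kind a cheletropic loss of sulfur dioxide from a 3-sulfolene to a diene: +1.1 kcal/mol, 54%. In this step's class the bonds have come within 2 points of the class's median in eight of ten or more of the steps: so much to allow for on a next step of the class. The def2-SVP basis is too small for the bonds of oxidised sulfur. With the geometries unchanged, a better level, ωB97M-V/def2-TZVP, gives this step a barrier of 26.5 kcal/mol and a reaction energy of -48.6 kcal/mol. At ωB97M-V/def2-TZVP the median reaction energy for this step's class would be about -50 kcal/mol in place of -57.5 kcal/mol. At ωB97M-V/def2-TZVP the median reaction energy for the cheletropic loss of sulfur dioxide from a 3-sulfolene to a diene would be about +14 kcal/mol in place of +1.1 kcal/mol.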